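How far along its path does the saddle point lie when this bicyclic compound gives off carbon dioxide, and does that place it with the others of its class?

Start with the groups, reading them off the reaction as drawn: `C[C:1]1=[CH:4][C@@:2]2(C(F)(F)F)[CH:3]=[CH:7][C@@H:11]1[C:6](=O)[O:9]2>>O=[C:6]=[O:9].C[c:1]1[cH:11][cH:7][cH:3][c:2](C(F)(F)F)[cH:4]1`. In the reactant C2 carries the trifluoromethyl group and also O9, so this bridgehead has no hydrogen. The other bridgehead, C11, carries one hydrogen and is joined to the carbonyl carbon C6. Next to C11 stands C1, which bears the methyl group. C1 is double-bonded to C4, a carbon with one hydrogen, and C4 is joined to C2. A further bridge runs from C2 through C3 and C7 to C11, with C3 and C7 each holding one hydrogen and joined by a double bond. The two bridgeheads are thus tied by three bridges of two atoms each: C4 and C1, C3 and C7, O9 and C6. The bridge of O9 and C6 is an ester link, and C6 holds a second oxygen by a double bond.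

The step drawn here, read from left to right, is a retro-Diels-Alder loss of carbon dioxide from the bicyclic adduct of a 2-pyrone and an alkyne.

Now follow the atoms. Two bonds break: C11-C6 at one bridgehead and C2-O9 at the other. Both belong to the ester bridge, so C6 and O9 leave as one unit, with the carbonyl oxygen still on C6. O9-C6 rises to a double bond, and the unit that leaves is carbon dioxide, `O=C=O`. The six carbons left behind are C1, C4, C2, C3, C7 and C11. They form a six-membered ring in the reactant as drawn, and they form the benzene ring of `C[c:1]1[cH:11][cH:7][cH:3][c:2](C(F)(F)F)[cH:4]1` in the product. In the reactant, C1-C4 and C7-C3 are the double bonds of that ring, while C11-C1, C11-C7, C2-C4 and C3-C2 are single bonds. In the product the six ring bonds are drawn alike as benzene bonds. The methyl group stays on C1 and the trifluoromethyl group on C2, with C4 between them. Each of C4, C11, C7 and C3 keeps its hydrogen.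

At B3LYP-D3(BJ)/def2-SVP in the gas phase: electronic energies, counted from the minimum at the reactant end of the path; a bond's progress is the share made of its change in Wiberg bond order between the path's two ends.

The barrier comes to 14.9 kcal/mol, the reaction energy to -53.6 kcal/mol.

The saddle point has C11-C6 at 1.74 Å (bond order 0.66) and C2-O9 at 1.93 Å (bond order 0.44).

There the two breaking bonds have come 39% of their way on the mean; in its class, 372 steps computed alike, the median is 39% and eight of ten lie between 36% and 41%: this step lies inside that span.

Cut in two at their median reaction energy, -53.4 kcal/mol, these steps stand so: the more downhill half has its saddle points at a median of 39%, the other half at 39%: within a point of each other: in this class the two halves do not part; this step is of the more downhill half.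

Its class beside two others computed alike, in the order of their median reaction energies; each gives that median and the median of how far the bonds have come at the saddle points: this step's class, 372 steps: -53.4 kcal/mol, 39%; a Chapman rearrangement, 144 steps: -18.8 kcal/mol, 46%; a four-centre beta-elimination of a 2-substituted ethylsilane, 117 steps: -7.2 kcal/mol, 54%.

Of every 100 steps of this step's class 0 have the bond in C11-C6's place further along at the saddle point, 83 the one in C2-O9's place, and in 17 the two are level or no call can be made; in this step C2-O9 is the further along.

A next step of this step's class has 3 points to allow for around the class's median: eight of ten or more of its steps keep within that.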